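Question: for the step `[H]/N=[C:1]1\O[CH:3]1/[C:2](N)=[N:5]/C>>[H]/N=[c:1]1/o[cH:3][c:2](N)[n:5]1C`, how high is the barrier, how long are the two changing bonds at the saddle point, and where between the two sides does the transition state stand?

The forecaster thought at once of a ring expansion, a three-membered ring opening into a five-membered one. The drawn structures show what changes. In the reactant `[H]/N=[C:1]1\O[CH:3]1/[C:2](N)=[N:5]/C` C1 and C3 share a ring of three atoms with an oxygen, C1 carries an exocyclic imine, and C3 carries C2, which is doubly bonded to the methylated N5 and holds an amino group. In the product `[H]/N=[c:1]1/o[cH:3][c:2](N)[n:5]1C` the ring has five atoms. C1-C3 breaks and N5-C1 forms. The reacting atoms C1, C3, C2 and N5 make up a ring of four atoms at the transition state.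

The forecaster reasoned that N5 would act as an internal nucleophile on C1. It thought that the opening of the small ring should help the barrier, and that C1 should be electrophilic because of its imine nitrogen and its oxygen. The forecaster argued that the amino group would push electron density onto N5, so that N5 should be a strong nucleophile. Against this, the forecaster judged the geometry awkward: N5 would have to swing in while the small ring was still partly intact, and C1-C3 would have to stretch a good deal before the new bond could take over. A barrier of middling height was therefore expected. The forecaster assumed that the product would be much the more stable side, which should pull the transition state toward the reactant, while the stretching of C1-C3 was expected to hold it back from being very early. The forecaster concluded that the transition state would be central. It pictured C1-C3 as longer than a normal single bond would be, and it expected N5-C1 to stand between its reactant separation and a ring bond.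

Now the geometry of the saddle point. The calculation gives 1.81 Å for C1-C3 and 2.01 Å for N5-C1 at the transition state. For what follows, the bond orders are of Wiberg's kind, in the IAO basis and the charges are IAO charges, at B3LYP-D3(BJ)/def2-SVP on the data set's geometries. The calculation gives a C1-C3 bond order of 0.42 at the transition state and an N5-C1 bond order of 0.38. The two other bonds of the four-atom ring come out with an N5-C2 bond order of 1.45 and a C2-C3 bond order of 1.21. On how far each has come: C1-C3 has made 58% of its change in bond order, and N5-C1 has made 33% of its change in bond order. On the two compared: C1-C3 is further along than N5-C1 at the transition state. The calculation adds that on average the two forming and breaking bonds stand at 45% of their change in bond order at the transition state. The charges are 0.43 e on C1, -0.34 e on N5 and -0.17 e on C3.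

The question of height needs a convention: energies are given in electronic energy at B3LYP-D3/TZVP in the gas phase, unless something else is named, and a barrier is counted from the reactant as the data set optimised it on its own. The energies are the RGD1 data set's own, at B3LYP-D3/TZVP; the set assigned the saddle point to this reaction with a trained classifier and reports no path followed from it at a DFT level; bond orders and charges are ours, at B3LYP-D3(BJ)/def2-SVP on the data set's geometries. The data set lists this step in the opposite direction: the side told here as the reactant is the one that it lists as the product, and the barrier told here is counted from the data set's own energies of the saddle point and of that side. The calculation gives a 44.4 kcal/mol barrier in electronic energy at B3LYP-D3/TZVP in the gas phase (above the reactant as the data set optimised it on its own). Between the two sides it gives a reaction energy of -24.6 kcal/mol in electronic energy at B3LYP-D3/TZVP in the gas phase (between the molecules of the two sides, each as the data set optimised it on its own). For the back reaction it gives a reverse barrier in electronic energy at B3LYP-D3/TZVP in the gas phase (above the product as the data set optimised it on its own) that comes to 69.0 kcal/mol.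

The verdicts come item by item. On the breaking bond: the blind forecast of 1.95 Å for C1-C3 at the transition state came out 0.14 Å too long, which counts as a hit. On the forming bond: the forecast of 2.10 Å for N5-C1 came out 0.09 Å too long, which counts as a hit. On the position of the saddle point: the blind forecast that the transition state would be central holds: the transition state is central. On the barrier: the blind forecast of 24.0 kcal/mol for the barrier in electronic energy at B3LYP-D3/TZVP in the gas phase (above the reactant as the data set optimised it on its own) came out 20.4 kcal/mol too low.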